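Start with the reactant as drawn, `COC(OC)/[CH:8]=[CH:2]/[O:9][CH2:7][CH:1]=[CH2:6]`. An oxygen, O9, joins two unsaturated pieces. On one side it carries the methylene carbon C7, which is bonded to C1, and C1 is doubly bonded to the terminal methylene C6. On the other side O9 sits on C2, which is doubly bonded to C8. C8 bears a carbon with two methoxy groups on it. Nothing but hydrogen sits on the remaining reacting carbons.

Which bonds must change to give `COC(OC)[C@@H:8]([CH2:6][CH:1]=[CH2:7])[CH:2]=[O:9]`? C8-C6 forms and O9-C7 breaks. C2-O9 rises to a double bond, and so does C7-C1. C8-C2 drops to a single bond, and so does C1-C6. The six reacting atoms make a ring of six at the transition state, and its shape is a chair. C8 becomes a stereocentre, and C2 with O9 becomes an aldehyde group.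

What would one expect from the structures alone? The forecaster reasoned that the shift is pericyclic and should have no intermediate, so the path would run in one stage. It thought that the carbon-oxygen bond to be broken is polarised and weaker than the carbon-carbon bond to be made, so O9-C7 should change before C8-C6. The forecaster judged that the making of a strong carbonyl group would release energy and could pull the transition state forward, but that the partly made and partly broken bonds should leave it central. For the height, the forecaster assumed that the group on C8 would add something to the barrier of the unsubstituted parent, since C8 was thought to be the carbon that becomes saturated.

Two conventions come before any number. For what follows, energies are given in electronic energy at B3LYP-D3(BJ)/def2-SVP in the gas phase, unless something else is named, and a barrier is counted from the minimum at the reactant end of the path. Also, the bond orders are of Wiberg's kind, in the IAO basis.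

How high is the climb? The saddle point of the chair path stands for a barrier of 26.1 kcal/mol in electronic energy above the minimum at the reactant end of the path at B3LYP-D3(BJ)/def2-SVP in the gas phase. On the same geometry, the second method yields a barrier of 31.1 kcal/mol in electronic energy above the minimum at the reactant end of the path at ωB97M-V/def2-TZVP//B3LYP-D3(BJ)/def2-SVP in the gas phase. As to the height, the blind forecast of 30.0 kcal/mol for the barrier in electronic energy above the minimum at the reactant end of the path at B3LYP-D3(BJ)/def2-SVP in the gas phase came out 3.9 kcal/mol too high.

Where along the path does the top lie? The transition state lies at 40% of the stretch of the path in which the bonds change. The blind forecast that the transition state would be central holds: judged by how far the bond changes have come, the transition state is central.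

What do the two single bonds of the ring look like in the middle of the stretch? Look at the gap between C8 and C6 and at the gap between O9 and C7: 50% into the stretch of the path in which the bonds change, the electronic energy at B3LYP-D3(BJ)/def2-SVP in the gas phase stands at 24.9 kcal/mol above the minimum at the reactant end of the path; C8-C6 is 2.23 Å long (bond order 0.43), O9-C7 is 2.02 Å long (0.31).

How do the two bonds stand at the saddle point itself? In the optimised structure, O9-C7 is further along than C8-C6 at the transition state. Now the sequence over the whole path. The blind forecast that O9-C7 would change before C8-C6 along the path has the numbers leaning in its favour: they put O9-C7 ahead, though not by enough on every measure for a firm call.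

Is there any pause between the changes? The forecast that the path would run in one stage holds: along the path the bonds change in one stage.

What remains is the product end, where the thing to look at is the new link at C8 and the distance of the freed C7 from O9. 99% into the stretch of the path in which the bonds change, the electronic energy at B3LYP-D3(BJ)/def2-SVP in the gas phase stands at 3.5 kcal/mol below the minimum at the reactant end of the path; C8-C6 is 1.64 Å long (bond order 0.91), O9-C7 is 2.47 Å long (0.03).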